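`C[C:1](=[O:6])[CH:4](C)[CH:7](N)N.[OH2:2]`

Six atoms form the ring at the saddle point: C1, C7, C4, O2, H2 and O6. What do the drawn structures say about them? In `C[C:1](=[O:6])[CH:4](C)[CH:7](N)N`, C1 carries a methyl group and a double bond to O6. Its neighbour C4 carries a methyl group and C7, the carbon with the two amino groups. Water, `[OH2:2]`, brings O2 and H2. In the product, `C[CH:4]([OH:2])[C:1](C)([OH:6])[CH:7](N)N`, C7 stands on C1, O2 stands on C4, and the former H2 stands on O6.

Which bonds change in this one step? C7-C4 breaks and C1-C7 forms. C4-O2 forms. O2-H2 breaks and O6-H2 forms. C1-O6 drops to a single bond.

What does it cost to reach this ring, and how far does the number depend on the level? The saddle point and the minima on both sides were optimised at B3LYP-D3(BJ)/def2-SVP, and every other level here is a single point on those geometries. The level is B3LYP-D3(BJ)/def2-SVP in the gas phase and the energies are given in electronic energy, unless something else is named; a barrier is counted from the separated molecules. How high is the barrier at the level of the optimisation? The calculation gives a 54.5 kcal/mol barrier in electronic energy above the separated molecules at B3LYP-D3(BJ)/def2-SVP in the gas phase.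

The next level keeps the basis set. What barrier does this level give? On those geometries the step has a 58.7 kcal/mol barrier in electronic energy above the separated molecules at B3LYP/def2-SVP//B3LYP-D3(BJ)/def2-SVP in the gas phase. How large is the shift? Going from B3LYP-D3(BJ)/def2-SVP to B3LYP/def2-SVP//B3LYP-D3(BJ)/def2-SVP, in electronic energy in the gas phase, raises the barrier, counted from the separated molecules, by 4.2 kcal/mol.

The last level has another functional and another basis set. What barrier belongs to it? On the same geometries the step has a 65.5 kcal/mol barrier in electronic energy above the separated molecules at ωB97M-V/def2-TZVP//B3LYP-D3(BJ)/def2-SVP in the gas phase. And the shift against the level of the optimisation? Going from B3LYP-D3(BJ)/def2-SVP to ωB97M-V/def2-TZVP//B3LYP-D3(BJ)/def2-SVP, in electronic energy in the gas phase, raises the barrier, counted from the separated molecules, by 11.0 kcal/mol.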